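The groups next to the metal are read off this step: `[Rh+2:1]<-1<-2<-3<-4([O:6]C(=[O:3])C(C)(C)C)(<-[n:5]5c(C)nc6n(nc(c6)-c6ccccc6)c5-c5cccc[cH:4]5)<-[cH]5[cH]1[cH]4[cH]3[cH-]52>>[Rh+2:1]<-1<-2<-3<-45(<-[n:5]6c(n7c(cc(n7)-c7ccccc7)nc6C)-c6[c:4]5cccc6)(<-[cH]5[cH]1[cH]2[cH]4[cH-]53)<-[O:6]=C([OH:3])C(C)(C)C` At the start Rh1 carries cyclopentadienyl and pivalate. The third neighbour is N5, a nitrogen of a fused ring system that carries a methyl group on one side and an aryl ring on the other. O6 is the pivalate oxygen on the metal and O3 the carbonyl oxygen of the same group, while H4 sits on C4, the ortho carbon of the aryl ring. What happens here is a carbon-hydrogen cleavage at rhodium in which a bound carboxylate takes the hydrogen. As drawn, Rh1-C4 and H4-O3 form, and C4-H4 breaks. The source of both energies and geometries is the neural network potential OrbMol v2. At the start C4 touches Rh1, though the drawing shows no bond. The remaining steps of the cycle were not calculated. The complex bears a single positive charge in all, and the counterion was left out. The start is the form with one carboxylate arm free, and the cost of reaching it from the chelate is left out.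

The forecast was made from the structures, the kind of step and a remark on the starting form, with no number in view. The forecaster took the start as already organised, with the aryl ring turned toward the metal, and judged the step to be a proton shuttle within the coordination sphere that cost little reorganisation. The electron-rich pivalate looked like a good internal base, the cationic metal was thought to make the ortho hydrogen acidic, and the plain cyclopentadienyl ring seemed to leave only mild crowding. The methyl group beside N5 and the fused heterocycle were expected to add some twist strain as the metallacycle flattened, which pushed the estimate up a little. For the energy of the step, the forecaster weighed the loss of a carboxylate-metal bond and a carbon-hydrogen bond against the gain of a strong rhodium-aryl bond and an oxygen-hydrogen bond, and, with the charge separation relieved only partly, settled on a slightly downhill step. The saddle was pictured as fairly central, with the new metal-carbon bond nearly formed and the carbon-hydrogen bond well stretched as the proton moved toward O3.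

The calculation comes next. OrbMol v2 imitates ωB97M-V/def2-TZVPD; a small network trained at this level on like steps corrected the electronic energies. The electronic energies include no zero-point energy, while a hydrogen moves in this step. The zero is the starting minimum, with gas-phase electronic energy. The step climbs over a 3.2 kcal/mol barrier. The path started from one starting conformer. The step ends 17.8 kcal/mol below its start, which leaves a barrier that comes to 21.0 kcal/mol for the way back.

The verdicts on the energies come first. The guess of 11.0 kcal/mol for the barrier turned out 7.8 kcal/mol too high. The forecast of -3.0 kcal/mol for the end minus the start was 14.8 kcal/mol too high.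

The geometry follows, beginning with the new metal-carbon bond. At the top of the barrier Rh1-C4 measures 2.21 Å; it is 2.53 Å in the starting form and 2.02 Å in the final form. The guess for Rh1-C4 at the saddle point, 2.17 Å, lay 0.04 Å too short. C4-H4 is 1.09 Å in the starting form and 1.27 Å at the top of the barrier. The guess for C4-H4 in the transition state, 1.36 Å, came out 0.09 Å too long. At the top of the barrier H4-O3 is 1.40 Å, in the final form 0.98 Å. The angle C4-H4-O3 is 162° at the top of the barrier. In the starting form Rh1-O6 is 2.02 Å, at the top of the barrier 2.06 Å, in the final form 2.14 Å. Rh1-N5 measures 2.11 Å at the top of the barrier, against 2.10 Å in the starting form and 2.09 Å in the final form. The angle N5-Rh1-C4 is 78° at the top of the barrier and 79° in the final form. The angle O6-Rh1-C4 is 101° at the top of the barrier.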